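`CCC[C:5]1=[CH:4][CH2:7][C:3](=O)[O:6][CH2:1]1`

The ring of the reactant carries a propyl group on C5, one of its two alkene carbons, and a carbonyl oxygen on C3, while C1 and C7 are methylene carbons and C4 bears one hydrogen. The step as drawn is `CCC[C:5]1=[CH:4][CH2:7][C:3](=O)[O:6][CH2:1]1>>CCC[C:5]([CH:4]=[CH2:7])=[CH2:1].O=[C:3]=[O:6]`.

The step drawn here, read from left to right, is a retro-hetero-Diels-Alder loss of carbon dioxide from a 3,6-dihydro-2-pyranone to a diene.

How is the ring built? It has six members: C5, C4, C7, C3, O6 and C1. C5 and C4 share the ring's double bond. C4 is bonded to C7, C7 to the carbonyl carbon C3, C3 to the ring oxygen O6, O6 to C1, and C1 to C5. C3, O6 and the carbonyl oxygen make up an ester group inside the ring.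

Which bonds break? Two single bonds of the ring break: C7-C3 and C1-O6. C7-C3 joins the methylene carbon C7 to the carbonyl carbon, and C1-O6 joins the methylene carbon C1 to the ring oxygen. These two bonds lie on either side of the pair C3 and O6, and that pair leaves the ring as one unit.

What becomes of the remaining bonds? O6-C3 rises to a double bond, and C3 leaves as carbon dioxide, `O=C=O`, with two oxygens doubly bonded to it. In the four-carbon chain that stays, C7-C4 rises to a double bond, C5-C1 rises to a double bond, and C4-C5 drops to a single bond. The diene `[CH2:7]=[CH:4][C:5](=[CH2:1])CCC` has methylene ends at C7 and C1, and the propyl group stays on C5.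

On geometries from B3LYP-D3(BJ)/def2-SVP throughout: electronic energies in the gas phase, with barriers from the reactant at its lowest located minimum.

Between B3LYP-D3(BJ)/def2-SVP and B3LYP-D3(BJ)/def2-TZVP this step's barrier moves by -3.0 kcal/mol: from 41.1 kcal/mol to 38.1 kcal/mol. Its class, 476 steps computed alike, has a median of -2.9 kcal/mol for that change, with eight of ten from -3.5 kcal/mol to -2.3 kcal/mol: this step lies inside that span. Add the class's median to a barrier at B3LYP-D3(BJ)/def2-SVP: in eight of ten or more of these steps the sum lay within 0.6 kcal/mol of the barrier at B3LYP-D3(BJ)/def2-TZVP; on a next step of the class allow for as much. For this step the sum is 38.2 kcal/mol and the barrier at B3LYP-D3(BJ)/def2-TZVP 38.1 kcal/mol: 0.1 kcal/mol apart, within the allowance. For steps of this kind the more reliable ωB97M-V/def2-TZVP puts the barrier about 9 kcal/mol higher than B3LYP-D3(BJ)/def2-TZVP does, which would make it about 47 kcal/mol for this step.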